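`Fc1ccccc1/[C:6]([CH:11]=[CH2:1])=[CH:9]/[CH:10]=[CH:4]\[CH3:2]>>Fc1ccccc1[C:6](=[CH:11]/[CH3:1])/[CH:9]=[CH:10]\[CH:4]=[CH2:2]`

`CCOC(=O)/[C:6]([CH:11]=[CH2:1])=[CH:9]/[CH:10]=[CH:4]\[CH3:2]>>CCOC(=O)[C:6](=[CH:11]/[CH3:1])/[CH:9]=[CH:10]\[CH:4]=[CH2:2]`

The pair shown is made of two reactions of a single class: from left to right as drawn, a [1,7]-sigmatropic hydrogen shift each time.

Both the 2-fluorophenyl member and the ethoxycarbonyl member are built on one open chain of seven carbon atoms, running C1, C11, C6, C9, C10, C4, C2. On the left-hand side of each reaction stands a triene with a methylene end at C1 and a methyl end at C2, and H2 is one of the hydrogens of that methyl end. On the right-hand side stands a triene with the ends exchanged: C1 is the methyl end, carrying the former H2, and C2 is the methylene end. The bond H2-C1 is new on the right-hand side, and H2-C2 is gone. C2-C4, C10-C9 and C6-C11 each rise to a double bond, while C4-C10, C9-C6 and C11-C1 each drop to a single bond. The one group changed is the substituent on C6. In the 2-fluorophenyl member it is a benzene ring joined through a ring carbon, with fluorine on the neighbouring ring carbon; in the ethoxycarbonyl member it is an ester group joined through its carbonyl carbon. C6 is itself an atom whose bonds change, so on each side the group sits on such an atom. Along the chain, C6 stands two bonds from C1 and four bonds from C2.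

One definition serves both members: right-hand side less left-hand side, taken between the reactant and the product, each at its lowest located minimum; neither the kind of energy nor the medium changes: each number is an electronic reaction energy in the gas phase; reactants and products keep the structures optimised at B3LYP-D3(BJ)/def2-SVP, at whichever level their energy is computed; two reaction energies within 1.0 kcal/mol of each other are too close to call; otherwise the more negative one is named as the lower.

At B3LYP-D3(BJ)/def2-SVP the 2-fluorophenyl member shows a reaction energy of 1.3 kcal/mol, the ethoxycarbonyl member one of 0.6 kcal/mol; with a difference of 0.7 kcal/mol no lower member is named.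

For the reaction energy at ωB97M-V/def2-TZVP the calculation returns 0.8 kcal/mol for the 2-fluorophenyl member and -2.1 kcal/mol for the ethoxycarbonyl member; the ethoxycarbonyl member's reaction energy is the lower of the two, by 2.9 kcal/mol.

The ethoxycarbonyl member's reaction energy less the 2-fluorophenyl member's equals the energy of an exchange on paper, in which the ethoxycarbonyl member's reaction runs forwards and the 2-fluorophenyl member's backwards.

Putting ωB97M-V/def2-TZVP in place of B3LYP-D3(BJ)/def2-SVP shifts the 2-fluorophenyl member's reaction energy by -0.5 kcal/mol and the ethoxycarbonyl member's by -2.7 kcal/mol; the difference was -0.7 kcal/mol and becomes -2.9 kcal/mol: a change of 2.2 kcal/mol.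

For this class the count runs over 164 pairs, which draw on 66 reactions: signs aside, the median is 0.7 kcal/mol for a reaction energy's shift and 1.2 kcal/mol for a difference's change, and 2.3 kcal/mol bounds the change in eight pairs out of ten; for the 96 pairs that can be ranked at B3LYP-D3(BJ)/def2-SVP, the ranking at ωB97M-V/def2-TZVP is the same in 80, reversed in none and too close to call in 16; this pair was itself counted.

Given a further pair from this class, estimate the difference at ωB97M-V/def2-TZVP by the one at B3LYP-D3(BJ)/def2-SVP; eight times out of ten the two lie within 2.3 kcal/mol; the ranking is kept in 80 of 96 ranked pairs; here the difference is no steadier than a single reaction energy, whose median shift is 0.7 kcal/mol against 1.2 kcal/mol; the counts compare one setting with the other and give no verdict on either level.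

The rule, applied to this pair, misses by 2.2 kcal/mol, within the 2.3 kcal/mol allowed; at B3LYP-D3(BJ)/def2-SVP no lower member can be named, while at ωB97M-V/def2-TZVP the ethoxycarbonyl member lies lower.

How often such an estimate holds was counted on some computed cases of the class; for further cases it may hold less often.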